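Notes to self, one step to walk through: `C[C@H:8]1[C:2](=O)[CH:3]=[C:5]1C(F)F>>C/[CH:8]=[C:5](\C(F)F)[CH:3]=[C:2]=O`. The reactant `C[C@H:8]1[C:2](=O)[CH:3]=[C:5]1C(F)F` is a four-membered ring with a ketone in it. C8 carries the methyl group and a hydrogen, and it is bonded to the carbonyl carbon C2 and to C5. C5 carries the difluoromethyl group and shares the ring double bond with C3. C3 carries a hydrogen and is bonded to C2. So the methyl group is on one end of the bond that opens, the oxygen is on the other, and the difluoromethyl group is on the carbon next to C8.

Now the product `C/[CH:8]=[C:5](/[CH:3]=[C:2]=O)C(F)F`. The ring is gone: C2-C8 breaks, and no bond forms. C5-C8 rises to a double bond, C3-C5 drops to a single bond, and C2-C3 rises to a double bond, while C2 keeps its oxygen.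

The step drawn here, read from left to right, is an electrocyclic ring opening of a cyclobutenone to a vinylketene.

For everything from here on, bond orders are Wiberg bond orders in the IAO basis and charges are IAO charges, at B3LYP-D3(BJ)/def2-SVP.

Questions to carry along. How long is C2-C8 at the transition state? How far has it come there, and where do the neighbouring bonds stand at that point? Does either end of the opening bond take up charge? Where does the transition state lie between the two ends of the path?

Geometry comes next: along the path the calculation has a C2-C8 distance of 1.57 Å at the reactant end of the path and a C2-C8 distance of 2.09 Å at the transition state. In bond order, C2-C8 stands at 55% of its change in bond order, with a bond order of 0.44 for C2-C8. The neighbouring bonds show a bond order of 1.32 for C2-C3, a bond order of 1.30 for C5-C8 and a bond order of 1.42 for C3-C5.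

On the charge question, the carbonyl carbon has 0.38 e on C2 at the reactant end of the path and 0.39 e on C2 at the transition state. The methyl-bearing carbon has -0.15 e on C8 at the reactant end of the path and -0.18 e on C8 at the transition state.

As for position on the path, the saddle point is central, and the path has a single stage.

Energies last. The level is ωB97M-V/def2-TZVP//B3LYP-D3(BJ)/def2-SVP in the gas phase and the energies are given in electronic energy, unless something else is named; a barrier is counted from the reactant at its lowest located minimum. How high is the climb to that saddle point? The calculation puts it at a barrier of 28.5 kcal/mol above the reactant at its lowest located minimum, in electronic energy at ωB97M-V/def2-TZVP//B3LYP-D3(BJ)/def2-SVP in the gas phase. And where does the step end? It closes with a reaction energy of -2.6 kcal/mol between the reactant and the product, each at its lowest located minimum, in electronic energy at ωB97M-V/def2-TZVP//B3LYP-D3(BJ)/def2-SVP in the gas phase.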